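On the page stands `[H]/[N:4]=[CH:9]/C.C[C:5](O)([OH:8])[CH2:1]N>>C[C:5](O)=[O:8].C[CH:9]([NH2:4])[CH2:1]N`. The forecaster thought first of one concerted move, a fragmentation joined to a transfer. Partner A is `C[C:5](O)([OH:8])[CH2:1]N`, which bears C1, C5, H8 and O8, and partner B is `[H]/[N:4]=[CH:9]/C`, which bears N4 and C9.

Reading the drawing, C1 carries the amino group, C5 carries a methyl group and two hydroxyl groups, and C9 carries a methyl group and is doubly bonded to N4. C1-C5 breaks and C9-C1 forms, while H8-O8 breaks and N4-H8 forms. C5-O8 rises to a double bond, so C5 ends as the carbon of a carboxylic acid. C9-N4 drops to a single bond, so N4 ends as an amine nitrogen. The six atoms C1, C5, O8, H8, N4 and C9 make up the ring of the transition state.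

The forecaster pictured the moving carbon with carbanion-like character. The forecaster reasoned that an aminomethyl carbanion would be a poor leaving fragment. The amino group on C1 was thought to help only a little. The second hydroxyl on C5 was thought to ease the break of C1-C5. The methyl on C9 should slightly disfavor addition at the imine carbon. The forecaster expected the proton move from oxygen to nitrogen to support the carbon shift. The forecaster judged that all this would still demand a large reorganization. It reasoned that the carbanion-like fragment would have to be well developed before C9 could take it. The breaking bond should therefore be stretched substantially, and the forming bond should be somewhat longer still. That would place the transition state near the middle of the path, with the proton still largely on oxygen. The forecaster concluded that the transition state would be central.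

Now the calculation. Barriers are counted from the separated molecules; unless something else is named they are given in electronic energy, in the gas phase, at ωB97M-V/def2-TZVP//B3LYP-D3(BJ)/def2-SVP. Taking the two ends of the drawing, the calculation assigns the change a reaction energy in electronic energy between the separate, relaxed molecules of the two sides at ωB97M-V/def2-TZVP//B3LYP-D3(BJ)/def2-SVP in the gas phase that comes to -17.7 kcal/mol. Next comes the climb to the saddle point. With the saddle point and the minima on both sides kept as optimised at B3LYP-D3(BJ)/def2-SVP, the barrier in electronic energy above the separated molecules in the gas phase comes to 53.9 kcal/mol at B3LYP-D3(BJ)/def2-SVP, 67.2 kcal/mol at M06-2X/def2-TZVP and 68.1 kcal/mol at ωB97M-V/def2-TZVP. The blind forecast of 38.0 kcal/mol for the barrier in electronic energy above the separated molecules at ωB97M-V/def2-TZVP//B3LYP-D3(BJ)/def2-SVP in the gas phase was 30.1 kcal/mol too low.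

The geometry of the optimised saddle point comes next, and the bond that has to break is the natural place to begin. In partner A the calculation has C1-C5 at 1.54 Å at the reactant end of the path, and the saddle point has C1-C5 at 2.24 Å at the transition state. The forecast of 2.20 Å for C1-C5 was 0.04 Å too short, which counts as a hit.

The new carbon-carbon bond is the other half of the carbon shift. The saddle point has C9-C1 at 2.60 Å, on the way to C9-C1 at 1.54 Å at the product end of the path. The blind forecast of 2.30 Å for C9-C1 at the transition state was 0.30 Å too short.

The hydrogen in transit sits between its two atoms, with H8-O8 at 1.52 Å beside N4-H8 at 1.08 Å. The forecast that the proton would still be largely on oxygen does not hold: it is already largely on nitrogen.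

Reaching that geometry has a price, and it can be split between the two molecules. The electronic distortion energy of partner B at B3LYP-D3(BJ)/def2-SVP in the gas phase, 6.5 kcal/mol, is smaller than that of partner A, 122.0 kcal/mol. Set against that stands an electronic interaction energy of -74.7 kcal/mol between the two distorted partners at the transition state at B3LYP-D3(BJ)/def2-SVP in the gas phase. On the orbital side, the gap from the HOMO of partner B to the LUMO of partner A at B3LYP-D3(BJ)/def2-SVP, 8.1 eV, is larger than the gap from the HOMO of partner A to the LUMO of partner B at B3LYP-D3(BJ)/def2-SVP, 6.4 eV.

The last question is how far each bond has come at the saddle point. By bond order is meant the Wiberg bond order in the IAO basis, by charge the IAO charge, at B3LYP-D3(BJ)/def2-SVP. Among the bonds that form, the bond order of N4-H8 at the transition state, 0.71, is larger than that of C9-C1, 0.24. Among the bonds that break, the bond order of C1-C5 at the transition state, 0.40, is larger than that of H8-O8, 0.18. The two bonds that change order carry C5-O8 with a bond order of 1.43 at the transition state and C9-N4 with a bond order of 1.50. Measured as progress along the way, C9-C1 has covered 24% of the way to its product bond order, while C1-C5 has covered 58% of the way to its product bond order. For the hydrogen, N4-H8 has covered 72% of the way to its product bond order, and H8-O8 has covered 76% of the way to its product bond order. The saddle point carries a synchronicity of 0.81 at the transition state. The four forming and breaking bonds have made 58% of their change in bond order on average at the transition state. The blind forecast that the transition state would be central holds: this is a central transition state.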